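Which of the two fragmentations of `COC(=O)c1ccc([C@:6]2(C)[CH2:4][C:1](=O)[O:9]2)cc1`, loss of carbon dioxide or loss of a ketene, has the lower barrier, and by how much?

The reactant is a lactone with a four-membered ring. C6 is a quaternary ring carbon: it carries a methyl group and a benzene ring, and that benzene ring bears a methyl ester group in the para position. C4 is the ring methylene group, and it links C6 to the carbonyl carbon C1. O9 is the ring oxygen, and it links C1 to C6. All four ring atoms are reacting atoms, and each path cuts the ring into two molecules.

The first path is `COC(=O)c1ccc([C@:6]2(C)[CH2:4][C:1](=O)[O:9]2)cc1>>COC(=O)c1ccc([C:6](C)=[CH2:4])cc1.O=[C:1]=[O:9]`. Here C4-C1 and C6-O9 break, while C4-C6 rises to a double bond in the alkene and O9-C1 rises to a double bond in carbon dioxide. The second path is `COC(=O)c1ccc([C@@:6]2(C)[CH2:4][C:1](=O)[O:9]2)cc1>>COC(=O)c1ccc([C:6](C)=[O:9])cc1.O=[C:1]=[CH2:4]`. Here C4-C6 and O9-C1 break, while C4-C1 rises to a double bond in the ketene and C6-O9 rises to a double bond in the aryl methyl ketone. The two bonds that break on one path are the two that rise to double bonds on the other. The lactones drawn for the two paths are mirror images, but either enantiomer can take either path.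

From the structures one would expect the substitution at C6 to be the decisive feature. The forecaster reasoned that C6-O9 could break ahead of C4-C1 on the carbon dioxide path. The forecaster thought that C6 would then take up positive charge and that the departing carboxylate fragment would take up negative charge. The forecaster judged that a tertiary benzylic centre would carry that charge very well and that this should bring the barrier down. The para ester group was thought to blunt this somewhat. Carbon dioxide should also be an exceptionally stable fragment to lose. The forecaster argued that the ketene path would offer no comparable place for charge and that the strong acyl-oxygen bond would have to break. It thought that the ketene would be a high-energy product. The forecaster expected that the loss of carbon dioxide path would have the lower barrier, and it guessed a value for the gap as well.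

Unless something else is named, an energy here is an electronic energy at ωB97M-V/def2-TZVP on geometries from B3LYP-D3(BJ)/def2-SVP in the gas phase, and a barrier is counted from the reactant at its lowest located minimum. The blind forecast that the loss of carbon dioxide path would have the lower barrier holds: the barrier in electronic energy above the reactant at its lowest located minimum at ωB97M-V/def2-TZVP//B3LYP-D3(BJ)/def2-SVP in the gas phase on the loss of carbon dioxide path, 38.5 kcal/mol, is lower than that on the loss of a ketene path, 54.7 kcal/mol. On the size of the gap, the blind forecast of 14.0 kcal/mol for the gap by which the loss of carbon dioxide path would lie below the other, both barriers taken in electronic energy above the reactant at its lowest located minimum at ωB97M-V/def2-TZVP//B3LYP-D3(BJ)/def2-SVP in the gas phase, came out 2.2 kcal/mol too small.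

Next come the two transition states, each with its pair of breaking bonds. The optimised saddle point of the first branch has C4-C1 at 1.73 Å and C6-O9 at 2.23 Å at the transition state of the loss of carbon dioxide path. By bond order is meant the Wiberg bond order in the IAO basis, at B3LYP-D3(BJ)/def2-SVP. The two breaking bonds have made 58% of their change in bond order on average at the transition state of the loss of carbon dioxide path, and at the transition state of the loss of carbon dioxide path, C4-C1 is less advanced than C6-O9. This structure also has a synchronicity of 0.57 at the transition state of the loss of carbon dioxide path.

The second branch has its own saddle point, with C4-C6 at 2.42 Å and O9-C1 at 1.61 Å at the transition state of the loss of a ketene path. The two breaking bonds have made 56% of their change in bond order on average, and at the transition state of the loss of a ketene path, C4-C6 is further along than O9-C1. For this structure the calculation finds a synchronicity of 0.74 at the transition state of the loss of a ketene path. The transition state is central in both paths.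

Now the verdict on the fork. The loss of carbon dioxide path is favoured over the loss of a ketene path, of the paths computed, and the barrier in electronic energy above the reactant at its lowest located minimum at ωB97M-V/def2-TZVP//B3LYP-D3(BJ)/def2-SVP in the gas phase of the loss of carbon dioxide path lies 16.2 kcal/mol below that of the loss of a ketene path.

What sets the two transition states apart? Take first how far the breaking bonds have come: the mean share of their change in bond order that the two breaking bonds have made at the transition state of the loss of a ketene path, 56%, and that at the transition state of the loss of carbon dioxide path, 58%, are about the same. The balance within each pair is the next question, and the synchronicity at the transition state of the loss of carbon dioxide path, 0.57, is smaller than that at the transition state of the loss of a ketene path, 0.74.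

The two product sides remain to be compared, and the reaction energy in electronic energy between the separate, relaxed molecules of the two sides at ωB97M-V/def2-TZVP//B3LYP-D3(BJ)/def2-SVP in the gas phase on the loss of carbon dioxide path, -7.1 kcal/mol, is lower than that on the loss of a ketene path, 27.2 kcal/mol. Finally, the barrier in electronic energy above the reactant at its lowest located minimum at B3LYP-D3(BJ)/def2-SVP in the gas phase on the loss of carbon dioxide path, 32.5 kcal/mol, is lower than that on the loss of a ketene path, 47.6 kcal/mol.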